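`C[C:4](CO)=[CH2:9].C[C:1](=[O:6])[O:7][OH:2]>>C[C@@:4]1(CO)[CH2:9][O:2]1.C[C:1]([OH:6])=[O:7]`

`C[C:4](C)=[CH2:9].C[C:1](=[O:6])[O:7][OH:2]>>C[C:4]1(C)[CH2:9][O:2]1.C[C:1]([OH:6])=[O:7]`

The two reactions drawn here belong to one class: read from left to right, each is an epoxidation of an alkene by a peracid (the Prilezhaev reaction).

One group separates the two drawings: the hydroxymethyl member has a hydroxymethyl group on C4 where the methyl member has a methyl group. That group stands directly on an atom that gains a bond, and in the hydroxymethyl member its hydroxyl oxygen lies one carbon further off and takes part in no bond change. Everything else is shared. C4 carries a second group, a methyl, and a double bond to the methylene end C9. The alkene is methallyl alcohol in the hydroxymethyl member and isobutene in the methyl member. The oxidant in both is peracetic acid, with C1 as its acid carbon, O6 as the carbonyl oxygen, O7 on C1, and O2 as the outer oxygen holding H2. Three bonds form: C9-O2, C4-O2 and H2-O6. Two break: O2-H2 and O2-O7. C9-C4 drops to a single bond, O7-C1 rises to a double bond and C1-O6 drops to a single bond. O2 now bridges C4 and C9, and the former H2 sits on O6. The products are an epoxide, with its three-membered ring, and acetic acid.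

The two barriers have one kind of zero: the separated molecules; the geometries come from the gas phase for both media; no lower barrier is named where the two lie within 1.0 kcal/mol; the barriers are told in electronic energy, all of them at B3LYP-D3(BJ)/def2-SVP. In the gas phase one finds a barrier of 7.0 kcal/mol for the hydroxymethyl member and of 10.9 kcal/mol for the methyl member; the hydroxymethyl member's is the lower by 3.9 kcal/mol. In a conductor-like polarizable continuum model of toluene, the hydroxymethyl member has a barrier of 7.3 kcal/mol and the methyl member one of 9.7 kcal/mol: the two lie 2.4 kcal/mol apart, and the hydroxymethyl member has the lower barrier. From the gas phase to the conductor-like model of toluene the hydroxymethyl member's barrier moves by +0.3 kcal/mol and the methyl member's by -1.2 kcal/mol: the gap (the methyl member's barrier less the hydroxymethyl member's) goes from +3.9 kcal/mol to +2.4 kcal/mol and so moves by 1.5 kcal/mol. Taking the counted pairs of the class together, 549 pairs of 402 reactions, the median size of a barrier's move is 0.8 kcal/mol, that of a gap's move 0.3 kcal/mol; 0.7 kcal/mol or less holds for eight of ten gaps; the order that is called in the gas phase, in 388 pairs, stands in the conductor-like model of toluene in 357, is turned round in none and is too close to call in 31; the count holds this pair too. If a further pair of this class is in question, the gap in the gas phase carries over to the conductor-like model of toluene as it is, within 0.7 kcal/mol in eight cases of ten; against a gap's 0.3 kcal/mol, a barrier's own median move is 0.8 kcal/mol: twice as much or more; none of these numbers says how accurate the continuum model is. Worked on this pair: a move of 1.5 kcal/mol, beyond the 0.7 kcal/mol that eight of ten keep; the hydroxymethyl member has the lower barrier in the gas phase and in the conductor-like model of toluene alike: the order holds.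

How often such an estimate holds was counted on some computed cases of the class; for further cases it may hold less often.

B3LYP-D3(BJ)/def2-SVP puts the gas-phase barriers too low. On the same geometries ωB97M-V/def2-TZVP gives gas-phase barriers of 19.9 kcal/mol for the hydroxymethyl member and 21.7 kcal/mol for the methyl member, though it may overshoot there. In toluene, by the same solvent shifts as above, they become 20.2 kcal/mol for the hydroxymethyl member and 20.5 kcal/mol for the methyl member, so there the two barriers are too close to rank.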